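A: Start from the drawings. The hydrogen member is `[H]/[N:4]=[C:7](\N)[CH2:5][C:3]#N` and the amino member is `N#[C:3][CH2:5]/[C:7](N)=[N:4]/N`. In each, C7 carries an amino group, the imine nitrogen N4 and the methylene carbon C5, and C5 carries the cyano carbon C3.

B: And the step itself?

A: The cyano group moves across. N4-C3 forms, C5-C3 breaks, and the products are `[CH2:5]=[C:7](N)[NH:4][C:3]#N` and `[CH2:5]=[C:7](N)[N:4](N)[C:3]#N`. The reacting atoms N4, C7, C5 and C3 form a ring of four atoms at the transition state.

B: Where does the varied group sit?

A: Directly on N4, an atom that receives a new bond. One member has a hydrogen atom there, the other an amino group.

B: What would one make of that from the structures alone?

A: The forecaster reasoned that a second lone pair next to N4 would push the lone pair on N4 up in energy. It thought that this should make N4 a better nucleophile toward the cyano carbon. The forecaster argued that donation from the amino group would add electron density on N4 as well. Against this, the forecaster thought that conjugation would stabilise the amino reactant and should cancel part of the advantage. The forecaster expected the amino member to have the lower barrier, by a small margin.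

B: Conventions before any energy, please.

A: Throughout, barriers are counted from the minimum at the reactant end of the path; unless something else is named they are given in electronic energy, in the gas phase, at ωB97M-V/def2-TZVP//B3LYP-D3(BJ)/def2-SVP. On which member comes out below, the blind forecast that the amino member would have the lower barrier holds: the barrier in electronic energy above the minimum at the reactant end of the path at ωB97M-V/def2-TZVP//B3LYP-D3(BJ)/def2-SVP in the gas phase for the amino member, 60.1 kcal/mol, is lower than that for the hydrogen member, 63.8 kcal/mol.

B: And the size of the difference?

A: The blind forecast of 3.0 kcal/mol for the gap by which the amino member would lie below the other, both barriers taken in electronic energy above the minimum at the reactant end of the path at ωB97M-V/def2-TZVP//B3LYP-D3(BJ)/def2-SVP in the gas phase, came out 0.7 kcal/mol too small, which counts as a hit. Stated directly, the barrier in electronic energy above the minimum at the reactant end of the path at ωB97M-V/def2-TZVP//B3LYP-D3(BJ)/def2-SVP in the gas phase of the amino member lies 3.7 kcal/mol below that of the hydrogen member.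

B: Now the two transition states. What do bond order and charge mean in this discussion?

A: Here by bond order is meant the Wiberg bond order in the IAO basis, by charge the IAO charge, at B3LYP-D3(BJ)/def2-SVP. As to position along the path, the transition state is late in both members.

B: The new bond ends on the substituted atom. What sits on N4?

A: For that atom, the charge on N4 at the transition state of the hydrogen member, -0.28 e, is more negative than that at the transition state of the amino member, -0.05 e. By this measure, the forecaster's expectation that the amino group would add electron density on N4 does not hold.

B: And its partner C3?

A: There the charge on C3 at the transition state of the amino member, 0.12 e, is more negative than that at the transition state of the hydrogen member, 0.15 e.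

B: How about the progress of N4-C3 and C5-C3, and the methylene carbon?

A: In the calculation the two members are about the same in the share of its change in bond order that N4-C3 has made, the share of its change in bond order that C5-C3 has made and the charge on C5, all at the transition state.

B: Where does each step end?

A: At the product end, the reaction energy in electronic energy between the minima at the two ends of the path at ωB97M-V/def2-TZVP//B3LYP-D3(BJ)/def2-SVP in the gas phase for the amino member, 20.5 kcal/mol, is higher than that for the hydrogen member, 13.1 kcal/mol.

B: Do we have the barriers at the level of the geometries too?

A: Yes. The hydrogen member has a barrier for the hydrogen member of 60.0 kcal/mol in electronic energy above the minimum at the reactant end of the path at B3LYP-D3(BJ)/def2-SVP in the gas phase. The amino member has a barrier for the amino member of 55.9 kcal/mol in electronic energy above the minimum at the reactant end of the path at B3LYP-D3(BJ)/def2-SVP in the gas phase.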